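The chain `CN(C)/[CH:2]=[CH:5]/[CH:3]=[CH:4]\[CH:9]=[CH2:6]` carries a dimethylamino group on C2, at one end of a run of six carbon atoms. C2 is doubly bonded to C5, C3 to C4, and C9 to C6, with the single bonds C3-C5 and C9-C4 between them. The other end, C6, is an unsubstituted methylene carbon. Every carbon between the two ends bears one hydrogen and nothing else.

What has to happen to reach `CN(C)[C@@H:2]1[CH2:6][CH:9]=[CH:4][CH:3]=[CH:5]1`? The two ends of the chain are joined: C6-C2 forms, and a six-membered ring results. C2 keeps its dimethylamino group and becomes a saturated carbon with four different neighbours. C6 becomes the saturated methylene member of the ring next to it.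

What becomes of the three double bonds? C6-C9 drops to a single bond, and so do C4-C3 and C5-C2. C9-C4 rises to a double bond, and C3-C5 rises to a double bond as well. The product thus holds two double bonds where the chain held three, and no bond is broken outright.

Where do the structures come from? The saddle point of this ring closure and the minima on both sides of it were optimised at B3LYP-D3(BJ)/def2-SVP, and every other level named below is a single point on those structures.

How are the energies counted? Throughout, energies are given in electronic energy at B3LYP-D3(BJ)/def2-SVP in the gas phase, unless something else is named, and a barrier is counted from the reactant at its lowest located minimum.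

How high is the saddle point above the open chain, and what does each of the other levels make of it? For the closure of C6-C2, keeping the structures of the saddle point and of the minima on both sides as B3LYP-D3(BJ)/def2-SVP gave them, the barrier in electronic energy above the reactant at its lowest located minimum in the gas phase is 27.4 kcal/mol at B3LYP-D3(BJ)/def2-SVP, 30.6 kcal/mol at B3LYP/def2-SVP, 27.9 kcal/mol at B3LYP-D3(BJ)/def2-TZVP and 28.8 kcal/mol at ωB97M-V/def2-TZVP.

Where does the ring lie relative to the chain? The geometry's own level yields a reaction energy in electronic energy between the separate, relaxed molecules of the two sides at B3LYP-D3(BJ)/def2-SVP in the gas phase that comes to -5.8 kcal/mol. The single points without the D3(BJ) term lead to a reaction energy in electronic energy between the separate, relaxed molecules of the two sides at B3LYP/def2-SVP//B3LYP-D3(BJ)/def2-SVP in the gas phase that comes to -1.4 kcal/mol. With the same functional and the other basis set comes a reaction energy in electronic energy between the separate, relaxed molecules of the two sides at B3LYP-D3(BJ)/def2-TZVP//B3LYP-D3(BJ)/def2-SVP in the gas phase that comes to -3.2 kcal/mol. The last level of the series has a reaction energy in electronic energy between the separate, relaxed molecules of the two sides at ωB97M-V/def2-TZVP//B3LYP-D3(BJ)/def2-SVP in the gas phase that comes to -11.3 kcal/mol.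

How do the barriers stand against the geometry's own level? Taking the levels in the same order, set against B3LYP-D3(BJ)/def2-SVP, B3LYP/def2-SVP//B3LYP-D3(BJ)/def2-SVP raises the barrier, counted from the reactant at its lowest located minimum, by 3.1 kcal/mol, both in electronic energy in the gas phase. Set against B3LYP-D3(BJ)/def2-SVP, B3LYP-D3(BJ)/def2-TZVP//B3LYP-D3(BJ)/def2-SVP moves the barrier, counted from the reactant at its lowest located minimum, by 0.5 kcal/mol, which counts as about the same, both in electronic energy in the gas phase. Set against B3LYP-D3(BJ)/def2-SVP, ωB97M-V/def2-TZVP//B3LYP-D3(BJ)/def2-SVP raises the barrier, counted from the reactant at its lowest located minimum, by 1.4 kcal/mol, both in electronic energy in the gas phase.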